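The 4-nitrophenyl member: `O=[N+]([O-])c1ccc(-c2cc[c:8](-[c:7]3[n:2][o:4][c:1](=O)[o:5]3)cc2)cc1>>O=[C:1]=[O:4].O=[N+]([O-])c1ccc(-c2cc[c:8]([N:2]=[C:7]=[O:5])cc2)cc1`

The cyclopropyl member: `O=[c:1]1[o:4][n:2][c:7](-[c:8]2ccc(C3CC3)cc2)[o:5]1>>O=[C:1]=[O:4].c1c[c:8]([N:2]=[C:7]=[O:5])ccc1C1CC1`

One class holds both reactions shown: taken from left to right as drawn, either one is a loss of carbon dioxide from a dioxazolone to an isocyanate (the Lossen type).

Whichever member you draw, the core is the same: on the left-hand side stands one molecule, a five-membered dioxazolone joined to a benzene ring, and on the right-hand side stand two, carbon dioxide and an aryl isocyanate. Walking round the dioxazolone, the ring atoms run C7, N2, O4, C1, O5 and back to C7. C1 also carries a carbonyl oxygen outside the ring, and C7 holds the benzene ring through C8. On the right-hand side, carbon dioxide is C1 with O4 and that carbonyl oxygen, and the isocyanate is the chain C8, N2, C7, O5. The bond changes are identical in the two members. C8-N2 is the new bond, which puts nitrogen on the benzene ring. C8-C7 breaks, N2-O4 breaks and C1-O5 breaks. C7-O5 rises to a double bond, and O4-C1 rises to a double bond. The one thing that differs is the group on the benzene ring: a 4-nitrophenyl group in the 4-nitrophenyl member, a cyclopropyl group in the cyclopropyl member. On the left-hand side it stands on the ring carbon across from C8, the carbon that bears the dioxazolone. On the right-hand side it stands in that same place, across from C8, which now bears N2. On neither side does it sit on an atom whose bonds change, or next to one.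

Gas phase and electronic energy are common to the four reaction energies; a difference of 1.0 kcal/mol or less is too close to call; above that, the lower reaction energy is the more negative or less positive one; either member's reaction energy is a difference between the separate, relaxed molecules of the two sides: right-hand side less left-hand side; the same structures, those optimised at B3LYP-D3(BJ)/def2-SVP, are used at both levels. For the reaction energy at B3LYP-D3(BJ)/def2-SVP the calculation returns -41.6 kcal/mol for the 4-nitrophenyl member and -39.9 kcal/mol for the cyclopropyl member, so that the 4-nitrophenyl member lies 1.7 kcal/mol lower. At B3LYP-D3(BJ)/def2-TZVP, -45.4 kcal/mol is computed as the reaction energy of the 4-nitrophenyl member, -43.6 kcal/mol as that of the cyclopropyl member, so that the 4-nitrophenyl member lies 1.8 kcal/mol lower. The difference, the cyclopropyl member's reaction energy less the 4-nitrophenyl member's, is itself a reaction energy: that of a formal exchange, the cyclopropyl member's reaction run forwards and the 4-nitrophenyl member's run backwards. The step from B3LYP-D3(BJ)/def2-SVP to B3LYP-D3(BJ)/def2-TZVP changes the reaction energy of the 4-nitrophenyl member by -3.8 kcal/mol and that of the cyclopropyl member by -3.7 kcal/mol; with its sign, the difference is +1.7 kcal/mol before and +1.8 kcal/mol after the change, 0.1 kcal/mol apart. For this class the count runs over 269 pairs, which draw on 190 reactions: one reaction energy shifts by 3.8 kcal/mol and a pair's difference by 0.1 kcal/mol (median sizes); in eight pairs out of ten the difference changes by 0.3 kcal/mol at most; a lower member can be named at B3LYP-D3(BJ)/def2-SVP in 104 pairs: at B3LYP-D3(BJ)/def2-TZVP the same member is lower in 101, the other in none, and the call is too close in 3; this pair is part of that count. Given a further pair from this class, take the difference as it stands at B3LYP-D3(BJ)/def2-SVP and use that value at B3LYP-D3(BJ)/def2-TZVP: eight pairs out of ten stay within 0.3 kcal/mol; the ranking is kept in 101 of 104 ranked pairs; for a single reaction energy the median shift is 3.8 kcal/mol, two times the difference's 0.1 kcal/mol or more; whether either level is right in itself, these counts do not say. The rule, applied to this pair, misses by 0.1 kcal/mol, within the 0.3 kcal/mol allowed; the 4-nitrophenyl member stays the lower member, at B3LYP-D3(BJ)/def2-SVP and at B3LYP-D3(BJ)/def2-TZVP.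

How often such an estimate holds was counted on some computed cases of the class; for further cases it may hold less often.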